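`O=[N+]([O-])c1ccc([C:5]2=[CH:3][C@H:8]3O[C@@H:4]2[CH:6]=[CH:2]3)cc1`

Notes to self: the nitrophenyl oxanorbornadiene, read from the drawing outward. The skeleton is a bicycle with two bridgehead carbons, C4 and C8, tied to each other through the ring oxygen. Each bridgehead carries one hydrogen. C4 has C5 and C6 as its carbon neighbours; C8 has C3 and C2. C5 and C3 share a double bond, and C5 bears the only substituent on the skeleton, a phenyl ring with a nitro group para to C5, drawn with a formal plus on nitrogen and a formal minus on one oxygen. The aryl group therefore stands one bond from bridgehead C4 and two bonds from bridgehead C8. C3 carries just a hydrogen. C6 and C2 share the other double bond, each with one hydrogen and nothing else.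

Drawn as a reaction: `O=[N+]([O-])c1ccc([C:5]2=[CH:3][C@H:8]3O[C@@H:4]2[CH:6]=[CH:2]3)cc1>>O=[N+]([O-])c1ccc(-[c:5]2[cH:3][cH:8]o[cH:4]2)cc1.[CH:2]#[CH:6]`.

The step drawn here, read from left to right, is a retro-Diels-Alder loss of an alkyne from a 7-oxanorbornadiene to a furan.

Comparing the two sides, two bonds break: C8-C2 and C4-C6. Both join a bridgehead to the unsubstituted double bond, so neither has the aryl group on one of its atoms. The oxygen stays on C4 and C8, and the ring through the oxygen, C4, C5, C3 and C8 stays whole and is the furan on the right, with the aryl group still on C5. Written with alternating bonds, that furan has C8-C3 and C5-C4 as double bonds, C3-C5 drops to a single bond, and C6-C2 leaves as the triple bond of the alkyne.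

Conventions for these notes: the level is B3LYP-D3(BJ)/def2-SVP in the gas phase and the energies are given in electronic energy, unless something else is named; a barrier is counted from the minimum at the reactant end of the path. Also, bond orders are Wiberg bond orders in the IAO basis.

Along the path the bonds change in one stage.

Keep C8-C2 and C4-C6 in view at the two bridgeheads: 51% into the stretch of the path in which the bonds change, the electronic energy at B3LYP-D3(BJ)/def2-SVP in the gas phase stands at 36.7 kcal/mol above the minimum at the reactant end of the path; C8-C2 is 2.23 Å long (bond order 0.37), C4-C6 is 2.07 Å long (0.45).

Where does the transition state lie? The transition state lies at 53% of the stretch of the path in which the bonds change, and judged by how far the bond changes have come, the transition state is central.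

How high is the barrier? In the calculation, the climb comes out as a 36.7 kcal/mol barrier in electronic energy above the minimum at the reactant end of the path at B3LYP-D3(BJ)/def2-SVP in the gas phase. Beside it stands a 41.5 kcal/mol barrier in electronic energy above the minimum at the reactant end of the path at ωB97M-V/def2-TZVP//B3LYP-D3(BJ)/def2-SVP in the gas phase.

Next, C2 and C6 again, taken against C8 and C4: 100% into the stretch of the path in which the bonds change, the electronic energy at B3LYP-D3(BJ)/def2-SVP in the gas phase stands at 21.1 kcal/mol above the minimum at the reactant end of the path; C8-C2 is 2.67 Å long (bond order 0.05), C4-C6 is 2.59 Å long (0.05).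

At 100% of that stretch the path is not yet at its end: the energy there lies 9.0 kcal/mol above the minimum at the product end of the path. The calculation gives a reaction energy in electronic energy between the minima at the two ends of the path at B3LYP-D3(BJ)/def2-SVP in the gas phase that comes to 12.1 kcal/mol.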